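`C[C@@H:2]1[CH:1]=[C:3](F)[CH2:5][S:9]1(=O)=O>>C/[CH:2]=[CH:1]/[C:3](F)=[CH2:5].O=[S:9]=O`

`C[C@@H:2]1[CH:1]=[C:3](C(F)(F)F)[CH2:5][S:9]1(=O)=O>>C/[CH:2]=[CH:1]/[C:3](C(F)(F)F)=[CH2:5].O=[S:9]=O`

Each of the two reactions drawn here, read from left to right, is a cheletropic loss of sulfur dioxide from a 3-sulfolene to a diene.

One change separates the two: the fluoro member carries a fluorine atom on C3, the trifluoromethyl member a trifluoromethyl group on that same carbon. Each reactant is a five-membered ring with one sulfur atom in it, and that sulfur carries two oxygens. Going round the ring: S9 is bonded to C2, a stereocentre bearing a methyl group and one hydrogen; C2 is bonded to C1; C1 is double-bonded to C3; C3 is bonded to C5, a methylene carbon; and C5 is bonded to S9, which completes the ring. In both reactions two bonds break, C2-S9 and C5-S9. C2-C1 rises to a double bond, C3-C5 rises to a double bond, and C1-C3 drops to a single bond. The varied group sits on C3, an atom with no bond to sulfur, next to C5, which loses its bond to S9. The products are sulfur dioxide, made up of S9 and its two oxygens, and an open-chain diene with the varied group on C3 and the methyl group on C2, drawn trans to C3 across C2-C1.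

All barriers here are electronic energies from one level, B3LYP-D3(BJ)/def2-SVP; no lower barrier is named where the two lie within 1.0 kcal/mol; no structure is optimised anew in the solvent model: the geometries are the gas-phase ones; the two barriers have one kind of zero: the reactant at its lowest located minimum.

The barriers in the gas phase are 18.2 kcal/mol for the fluoro member and 20.1 kcal/mol for the trifluoromethyl member; the gap is 1.9 kcal/mol, and the lower barrier is the fluoro member's.

In a conductor-like polarizable continuum model of toluene the calculation gives 18.2 kcal/mol for the fluoro member and 20.6 kcal/mol for the trifluoromethyl member; between the two lies a gap of 2.4 kcal/mol, the fluoro member being the lower.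

Set against the gas phase, the conductor-like model of toluene moves the fluoro member's barrier by 0.0 kcal/mol and the trifluoromethyl member's by +0.5 kcal/mol; with its sign, as the trifluoromethyl member's barrier less the fluoro member's, the gap reads +1.9 kcal/mol and then +2.4 kcal/mol: a move of 0.5 kcal/mol.

With 397 pairs of 293 reactions of this class counted, a single barrier moves by a median of 0.6 kcal/mol, the gap of a pair by a median of 0.4 kcal/mol, signs left aside; eight of ten gaps keep within 0.8 kcal/mol; 225 of the pairs have a gap that is called in the gas phase: in the conductor-like model of toluene the order is kept in 197 of these, turned round in none and too close to call in 28; this pair is among those counted.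

Should a further pair of this class come up, the estimate of the gap in the conductor-like model of toluene is the gap in the gas phase, to within 0.8 kcal/mol in eight cases of ten; a barrier by itself moves by 0.6 kcal/mol in the median, more than a gap (0.4 kcal/mol) but less than twice as far; these numbers are on the change of medium alone, not on how true the continuum model is.

This pair's own move of the gap, 0.5 kcal/mol, lies within the 0.8 kcal/mol of eight in ten; the pair's order holds: the fluoro member has the lower barrier in the gas phase and in the conductor-like model of toluene.

How often such an estimate holds was counted on some computed cases of the class; for further cases it may hold less often.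

B3LYP-D3(BJ)/def2-SVP puts the gas-phase barriers too low: on the same geometries ωB97M-V/def2-TZVP gives 31.2 kcal/mol for the fluoro member and 33.3 kcal/mol for the trifluoromethyl member.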